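`NC(=O)[C@@H:2]1[NH:4][CH2:9]1`

Which changes do the bonds C2-H9, C9-H9, C2-C9 and C9-N4 undergo in `NC(=O)[C@@H:2]1[NH:4][CH2:9]1>>NC(=O)[CH2:2][NH+:4]=[CH-:9]`, and what barrier does the step have?

The class of this step gathers steps that start from one molecule, drawn from two public data sets and recomputed at one level, in each of which, as here, a carbon-hydrogen bond forms, a carbon-carbon bond breaks, a carbon-hydrogen bond breaks and a carbon-nitrogen single bond becomes a double bond. The class takes in which changing bonds share an atom and leaves out all else in a structure; in size the members go up to 10 non-hydrogen atoms.

The reactant is an aziridine: a three-membered ring of two carbons and one nitrogen, with a primary amide group on one ring carbon. That carbon is C2, which also bears one hydrogen; the ring nitrogen N4 bears one hydrogen, and the ring carbon C9 bears two, one of them H9. C9-H9 breaks and C2-H9 forms in the same step, which gives C2 a second hydrogen. C2-C9 breaks as well, and the ring opens there. C9-N4 rises to a double bond. At the saddle point three of the four named atoms form a ring, and the other labelled atom lies outside it. What is new in the product is an open chain in which C2 is a methylene carbon between the amide group and N4, N4 bears a formal positive charge, and C9 is a terminal carbon with one hydrogen and a formal negative charge.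

The two barriers told here count from the minimum at the reactant end of the path; in this class one molecule passes through the saddle point; all at B3LYP-D3(BJ)/def2-SVP in the gas phase, the geometries and harmonic frequencies too. To the electronic barrier is added the change in zero-point energy, the energy that a molecule's vibrations keep even at absolute zero. A correction of -2.9 kcal/mol leads from this step's barrier of 73.9 kcal/mol in electronic energy to 71.0 kcal/mol with zero-point energy. Over 89 counted steps of the class: a median correction of -5.0 kcal/mol, -5.6 kcal/mol to -4.2 kcal/mol for four in five; this step's correction lies over that range. Taking 5.0 kcal/mol off the electronic barrier of each of these steps gave the one with zero-point energy to within 0.8 kcal/mol in at least four cases in five: the margin to keep. Here: 68.9 kcal/mol with the median correction, 71.0 kcal/mol by the calculation: 2.1 kcal/mol apart, outside the margin.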